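Which bonds have to be made and broken in `CO[B:7](OC)[CH2:2][C:1]#[C:6]C.[CH2:9]=[O:3]>>CO[B:7](OC)[O:3][CH2:9][C:6](C)=[C:1]=[CH2:2]`, and where does this step stand in its class?

As drawn, from left to right, this step is a propargylboration of an aldehyde, in which the far end of the triple bond takes the carbonyl carbon over a ring of six.

C6-C9 and B7-O3 are the two bonds to be made, and C2-B7 is the one to be broken. Two molecules stand on the left. The first is a boronic ester: B7 carries two methoxy groups and the methylene carbon C2, and C2 is joined to C1, the near end of a triple bond whose far end, C6, bears a methyl group. The second is formaldehyde, in which C9, with its two hydrogens, is double-bonded to O3. One molecule stands on the right, a borate ester with an allene unit. Boron passes from C2 to O3, and B7 is bonded there to three oxygen atoms, O3 and those of the methoxy groups. O3 links B7 to C9, a methylene carbon joined to C6. C6 bears C9 and the methyl group. C1 stands between C6 and C2 with a double bond to each, and C2 is a terminal methylene carbon. C1-C2 rises to a double bond. C6-C1, triple on the left, is double on the right. O3-C9 drops to a single bond.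

By reaction energy is meant the difference between the separate, relaxed molecules of the two sides; electronic energies in the gas phase are used throughout; both levels are run on one set of geometries, from B3LYP-D3(BJ)/def2-SVP. From M06-2X/def2-TZVP to ωB97M-V/def2-TZVP this step's reaction energy goes from -49.1 kcal/mol to -47.1 kcal/mol; that is a shift of +2.0 kcal/mol. In this class, with 34 steps counted, the shift has a median of +1.7 kcal/mol, eight of ten from +1.4 kcal/mol to +2.3 kcal/mol; this step is among those counted and lies inside that span. On a further step of the class, the reaction energy at ωB97M-V/def2-TZVP is estimated as the one at M06-2X/def2-TZVP plus 1.7 kcal/mol, allowing 0.6 kcal/mol, as far as that span reaches from the median; it is the shift's spread that the margin measures: how near either level comes to the true value is another matter. On this step: -49.1 kcal/mol plus 1.7 kcal/mol gives -47.4 kcal/mol; the value computed at ωB97M-V/def2-TZVP is -47.1 kcal/mol, 0.3 kcal/mol away, inside the margin.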